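Bonds to make and break in `C[C@@H:8]([OH:3])[C@@H:1](N)[O:5]O>>C[C@H:8]([O:5]O)[C@H:1](N)[OH:3]`: C1-O3 and C8-O5 form, C1-O5 and C8-O3 break. This step is classed by the bonds that change in it: two carbon-oxygen bonds form and two carbon-oxygen bonds break; the other members are steps that start from one molecule, taken from two public data sets and computed anew, that share this pattern. Membership goes by the changing bonds and by which of them share an atom, not by what else the molecule bears; the largest member has 9 non-hydrogen atoms.

The reactant, `C[C@@H:8]([OH:3])[C@@H:1](N)[O:5]O`, is an open chain of three carbons: a methyl group, C8, then C1. C8 bears one hydrogen and a hydroxyl group, and O3 is the oxygen of that hydroxyl. C1 bears one hydrogen, an amino group and a hydroperoxy group, attached through O5; the outer oxygen of that group carries the hydrogen. Note to self: O3 and O5 stand on neighbouring carbons, and the amino nitrogen shares C1 with O5. C1 and C8 are both stereocentres as drawn, and the molecule is neutral, with no formal charge on any atom. Worth keeping straight: the four changing bonds all join C1 or C8 to O3 or O5, and at the saddle point these reacting atoms form a ring of four atoms, in the order C1, O3, C8, O5. The product, `C[C@H:8]([O:5]O)[C@H:1](N)[OH:3]`, is new in two bonds: C1 now carries the hydroxyl group through O3, next to its amino group, and C8 now carries the hydroperoxy group through O5, next to its methyl group.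

In this class one molecule passes through the saddle point; level, geometries and harmonic frequencies: B3LYP-D3(BJ)/def2-SVP, gas phase; both barriers count from the minimum at the reactant end of the path. Zero-point energy is what a molecule's vibrations keep at absolute zero; a barrier takes in its change from starting point to saddle point. This step has an electronic barrier of 70.6 kcal/mol; with zero-point energy it stands at 67.4 kcal/mol: a correction of -3.2 kcal/mol. Four in five of 127 counted steps of the class show a correction from -4.2 kcal/mol to -2.8 kcal/mol, median -3.4 kcal/mol; this step's correction lies inside that range. To estimate a further step of this class, take 3.4 kcal/mol off its electronic barrier and expect to be within 0.8 kcal/mol, as for at least four in five counted steps. Here: 70.6 kcal/mol less 3.4 kcal/mol leaves 67.2 kcal/mol, against 67.4 kcal/mol computed: 0.2 kcal/mol apart, inside the margin.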